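Notes to self. Reading the groups off `C[C:7]1=[C:3](c2ccoc2)[N:2](C)[C:9](=[O:4])[C:6]1=O>>C[C:7](/[C:3](c1ccoc1)=[N:2]/C)=[C:6]=O.[C-:9]#[O+:4]`: N2 carries a methyl group, C7 carries a methyl group, and C3 carries a furan ring, bonded through one of that ring's beta carbons.

The step drawn here, read from left to right, is a loss of carbon monoxide from a pyrrole-2,3-dione to an imidoylketene.

The reactant `C[C:7]1=[C:3](c2ccoc2)[N:2](C)[C:9](=[O:4])[C:6]1=O` has two rings, the furan and a five-membered ring of one nitrogen and four carbons. Walking round the five-membered ring: N2, C3, C7, C6, C9, back to N2. C3 and C7 share the ring's carbon-carbon double bond. C6 and C9 are both carbonyl carbons and are bonded to each other; the oxygen on C9 is O4, and the oxygen on C6 has no label. C9 has no substituent beyond O4, its neighbours being N2 and C6. N2 has three single bonds: to C3, to C9 and to its methyl group.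

Two bonds break, N2-C9 and C9-C6, and that takes C9 out of the ring with O4 still attached. No new connection between atoms appears; the remaining changes are changes of bond order between atoms already joined. C9-O4 rises to a triple bond, which gives the carbon monoxide `[C-]#[O+]`. The rest of the old ring opens into the chain of `C/[N:2]=[C:3](/[C:7](C)=[C:6]=O)c1ccoc1`: N2-C3 rises to a double bond, C7-C3 drops to a single bond, and C6-C7 rises to a double bond. New in this product are an imine at N2 and C3 and a ketene at C7 and C6. N2 bears its methyl group and the double bond to C3; C3 bears the furan ring; C7 bears its methyl group; C6 bears its oxygen through a double bond.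

Counted from the reactant at its lowest located minimum; in this class one molecule passes through the saddle point; all at B3LYP-D3(BJ)/def2-SVP in the gas phase, the geometries and harmonic frequencies too. Zero-point energy is what a molecule's vibrations keep at absolute zero; a barrier takes in its change from starting point to saddle point. In electronic energy 51.9 kcal/mol, with zero-point energy 48.3 kcal/mol: this reaction's correction comes to -3.6 kcal/mol. 176 reactions counted for the class: a median correction of -3.5 kcal/mol, four in five between -3.7 kcal/mol and -3.2 kcal/mol. What to try on a further reaction of the class: take off 3.5 kcal/mol, allow a margin of 0.3 kcal/mol; at least four cases in five stayed inside that. For this reaction the median correction gives 48.4 kcal/mol, the computed barrier 48.3 kcal/mol: a gap of 0.1 kcal/mol, inside the margin.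

How often such an estimate holds was counted on some computed cases of the class; for further cases it may hold less often.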